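`C[C:6]1(C)[CH2:9][O:1][CH:5]1O`

The bonds of this step change in one ring of reacting atoms, which at the saddle point holds four atoms, O1, C5, C6 and C9: `C[C:6]1(C)[CH2:9][O:1][CH:5]1O>>C[C:6](C)=[CH:5]O.[O:1]=[CH2:9]`. The bonds that change in this step: a carbon-carbon bond breaks, a carbon-oxygen bond breaks, a carbon-carbon single bond becomes a double bond and a carbon-oxygen single bond becomes a double bond; the members of its class, steps that start from one molecule, drawn from two public data sets and recomputed here, share this pattern. The class takes in which changing bonds share an atom and leaves out all else in a structure; in size the members go up to 9 non-hydrogen atoms.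

The reactant, `C[C:6]1(C)[CH2:9][O:1][CH:5]1O`, is an oxetane, a saturated ring of one oxygen and three carbons. O1 is the ring oxygen, bonded to C9 and to C5. C9 is a methylene carbon. C6 is a quaternary carbon that carries two methyl groups and is bonded to C9 and to C5. C5 bears one hydrogen and a hydroxyl group, which gives it two oxygens, the ring oxygen O1 and the oxygen of the hydroxyl group. All species are neutral as drawn. C6-C9 and C5-O1 break; these two ring bonds have no atom in common, so the one molecule divides into two fragments, one holding C5 and C6 with their substituents, the other holding C9 and O1. C6-C5 rises to a double bond in `C[C:6](C)=[CH:5]O`, an enol with the two methyl groups on C6 and the hydroxyl group on C5. C9-O1 rises to a double bond in `[O:1]=[CH2:9]`, formaldehyde, with C9 as its carbon and O1 as its oxygen.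

In this class one molecule passes through the saddle point; level, geometries and harmonic frequencies: B3LYP-D3(BJ)/def2-SVP, gas phase; both barriers count from the minimum at the reactant end of the path. At absolute zero the vibrations still hold energy, the zero-point energy; its change up to the saddle point corrects the electronic barrier. With zero-point energy the barrier of this step reads 54.6 kcal/mol, in electronic energy 57.5 kcal/mol: they differ by the correction, -2.9 kcal/mol. -3.1 kcal/mol is the median correction over 90 of the class's steps, and -4.0 kcal/mol to -2.4 kcal/mol holds four in five of them; the step told here lies inside that range. To estimate a further step of this class, take 3.1 kcal/mol off its electronic barrier and expect to be within 0.9 kcal/mol, as for at least four in five counted steps. Tried on this step: 57.5 kcal/mol with 3.1 kcal/mol taken off comes to 54.4 kcal/mol; the calculation gives 54.6 kcal/mol: 0.2 kcal/mol off, inside the margin.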